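In `C[C:1]([CH3:7])=[C:8](C)[CH-:5][N+:3]#[C:10]c1ccc(Cl)cc1>>C[C:1](=[CH2:7])/[C:8](C)=[CH:5]\[N:3]=[CH:10]\c1ccc(Cl)cc1`, the bond H7-C10 has to be made and the bond H7-C7 has to be broken. As drawn, from left to right, this step is a [1,6] shift of hydrogen from a methyl group, cis to the dipole on the far carbon of the vinyl group, to the nitrile carbon of a C-vinyl nitrile ylide, giving a 2-azatriene. What do you have on the left? Start at C7: it is a methyl carbon, and H7 is one of its three hydrogens. C7 stands on C1, and C1 carries a second methyl group as well. C1 is joined by a double bond to C8, which bears a methyl group of its own and is bonded to C5. C5 is a carbon with one hydrogen and the formal negative charge. Its neighbour N3 holds the formal positive charge and a triple bond to C10, and C10 bears the para-chlorophenyl group and no hydrogen. Which atom receives H7? C10, at the other end of the chain from C7, with C1, C8, C5 and N3 lying between them. What is new in the product? You are looking at a neutral molecule: C7-C1 rises to a double bond, leaving C7 a methylene end with two hydrogens; C8-C5 rises to a double bond; C1-C8 drops to a single bond. C10 now bears the former H7 and the para-chlorophenyl group, with a double bond to N3 in place of the triple bond, and neither C5 nor N3 carries a formal charge. Measured from the reactant at its lowest located minimum, the two barriers share one level, B3LYP-D3(BJ)/def2-SVP in the gas phase, which also gave geometries and harmonic frequencies; in this class one molecule passes through the saddle point. To the electronic barrier is added the change in zero-point energy, the energy that a molecule's vibrations keep even at absolute zero. In electronic energy the barrier is 11.5 kcal/mol, with zero-point energy 9.3 kcal/mol: this step's correction comes to -2.2 kcal/mol. Over 166 counted steps of the class: a median correction of -2.2 kcal/mol, -2.5 kcal/mol to -2.0 kcal/mol for four in five; this step's correction lies inside that range. On a further step of the class take 2.2 kcal/mol off the electronic barrier and keep a margin of 0.3 kcal/mol: that held in at least four of five counted steps. For this step the median correction gives 9.3 kcal/mol, the computed barrier 9.3 kcal/mol: a gap of 0.0 kcal/mol, inside the margin.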